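The bonds to be made and broken in this case are named by the atom labels of the drawn reaction: `FC(F)(F)c1ccc([N:4]=[N+:1]=[N-:3])cc1.CC(=O)O[CH:7]=[CH2:2]>>CC(=O)O[C@H:7]1[N:4](c2ccc(C(F)(F)F)cc2)[N:1]=[N:3][CH2:2]1`. The step drawn here, read from left to right, is a 1,3-dipolar cycloaddition of an azide to an alkene.

N4-C7 forms and N3-C2 forms, each joining an end of the azide to a carbon of the alkene. N4-N1 drops to a single bond, and C7-C2 drops to a single bond. The azide is an aryl azide: its chain of three nitrogens runs from N4, which is bonded to a benzene ring, through N1, which carries the formal positive charge, to N3, which carries the formal negative charge. The benzene ring bears a trifluoromethyl group para to N4. The alkene is vinyl acetate. Its C7 carries one hydrogen and the oxygen of the acetoxy group, and its C2 is a methylene end. In the product, N4, N1, N3, C2 and C7 make up a five-membered ring, and no atom bears a formal charge. N4 is bonded there to the aryl carbon, N1 and C7. C7 is a stereocentre, drawn with one configuration, and is joined to N4, C2, the acetoxy oxygen and its hydrogen. C2 is a ring methylene between N3 and C7.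

The barriers told here are electronic energies, all at B3LYP-D3(BJ)/def2-SVP; no structure was relaxed in a solvent model: each such model acts on the gas-phase geometries as they are; every barrier is taken from the separated molecules. This step's barrier stands at 9.9 kcal/mol in the gas phase and at 11.0 kcal/mol in a conductor-like polarizable continuum model of toluene; the shift with the change of medium is +1.1 kcal/mol. Across the 759 steps counted in this class, the same change of medium shifts the barrier by +0.9 kcal/mol in the median, and by +0.4 kcal/mol to +1.6 kcal/mol in eight of ten; this step, itself counted, lies within that span. With a further step of the class in view, the barrier in the gas phase plus 0.9 kcal/mol serves as the estimate of the one in the conductor-like model of toluene; the margin that goes with the estimate is 0.7 kcal/mol, the span's greatest distance from the median; such a margin leaves the continuum model's own error aside; at 0.7 kcal/mol the margin is over half of the median's 0.9 kcal/mol: the rule says which way the barrier shifts rather than how far. On the present step 9.9 kcal/mol plus 0.9 kcal/mol comes out at 10.8 kcal/mol, while the conductor-like model of toluene gives 11.0 kcal/mol, and that leaves 0.2 kcal/mol, inside the margin; the barrier in the gas phase, left as it is, lies 1.1 kcal/mol from the value computed in the conductor-like model of toluene.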